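`C/[CH:1]=[N:6]/[CH:4]=[CH:9]/N`

A methyl group stands on C1 and an amino group on C9, the two ends of the azadiene chain in `C/[CH:1]=[N:6]/[CH:4]=[CH:9]/N>>C[CH:1]1[N:6]=[CH:4][CH:9]1N`. A class here gathers steps in which the same bonds change; in this step a carbon-carbon bond forms, a carbon-nitrogen single bond becomes a double bond, a carbon-carbon double bond becomes a single bond and a carbon-nitrogen double bond becomes a single bond; its fellow members are steps that start from one molecule, from a public data set, recomputed here. Of a structure only the changing bonds, and which of them have an atom in common, decide on membership; 10 non-hydrogen atoms is the largest member's size. The reactant is an open chain in which C1, N6, C4 and C9 stand in a row, with N6 the one nitrogen inside that row. Two double bonds lie along it, C1-N6 and C4-C9, joined through the single bond C4-N6. Beside its methyl group, C1 carries one hydrogen; C4 carries one hydrogen and no other group; C9 carries one hydrogen beside its amino group; N6 carries no hydrogen. Both double bonds are drawn with stereo marks: across C1-N6 the methyl group stands trans to C4, and across C4-C9 the amino group stands trans to N6. The two ends of the row join, and C9-C1 is the new bond. C4-C9 drops to a single bond, C1-N6 drops to a single bond, and C4-N6 rises to a double bond. The product is a four-membered ring of three carbons and one nitrogen, its one double bond now between C4 and N6, with C1 and C9 as ring neighbours, each a saturated carbon bearing its methyl or amino group. Gas phase, electronic energies, barriers from the minimum at the reactant end of the path; the geometries come from B3LYP-D3(BJ)/def2-SVP. This step's barrier reads 35.4 kcal/mol at M06-2X/def2-TZVP and 33.7 kcal/mol at ωB97M-V/def2-TZVP, a move by -1.7 kcal/mol. In its class, 289 steps computed alike, the same change comes to -2.1 kcal/mol in the median and to between -2.8 kcal/mol and -1.5 kcal/mol in eight of ten: this step lies inside that span. With the median of the class added, the barrier at M06-2X/def2-TZVP met the one at ωB97M-V/def2-TZVP within 0.7 kcal/mol in eight of ten or more of the counted steps; the same sum and allowance serve for a next step computed alike. Taken as it is, this step's barrier at M06-2X/def2-TZVP misses the one at ωB97M-V/def2-TZVP by 1.7 kcal/mol; with the median added the sum reads 33.3 kcal/mol and misses by 0.4 kcal/mol: within the allowance. This step is itself among the 289 steps counted.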